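The ring in which the bonds change has five atoms at the saddle point of `C1C[N+:1]([O-:5])=[CH:9]C1.CC[N:7]=[C:4]=S>>CC[N:7]1[C@H:9]2CCC[N:1]2[O:5][C:4]1=S`: C9, N1 and O5 from one partner, C4 and N7 from the other. In `[O-:5][N+:1]1=[CH:9]CCC1`, N1 bears a formal positive charge, O5 bears a formal negative charge, and C9 is joined to N1 by a double bond inside a five-membered ring. In `CC[N:7]=[C:4]=S`, C4 stands between N7 and sulfur, with a double bond to each, and N7 carries the ethyl group. Two bonds form, C9-N7 and O5-C4. C9-N1 drops to a single bond, N7-C4 drops to a single bond, and C4 keeps its double bond to sulfur. As drawn, from left to right, this step is a 1,3-dipolar cycloaddition of a nitrone to an isothiocyanate. This way round at the carbon-nitrogen double bond is one of several ways in which these two partners could add: at either double bond of the isothiocyanate group, and either way round at each; calculation alone does not settle which way such partners take in an experiment.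

The exo saddle point and the minima on both sides were optimised at B3LYP-D3(BJ)/def2-SVP; every other level in this discussion is a single point on those geometries. How high does the barrier come out at each level, and what does each change of level do to it? One convention holds throughout: unless the sentence names something else, read every energy as electronic energy at B3LYP-D3(BJ)/def2-SVP in the gas phase and every barrier as measured from the separated molecules.

The first single point keeps the basis set of the geometry's level: set against B3LYP-D3(BJ)/def2-SVP, B3LYP/def2-SVP//B3LYP-D3(BJ)/def2-SVP raises the barrier, counted from the separated molecules, by 6.9 kcal/mol; both barriers are in electronic energy in the gas phase. The next single point changes the basis set alone: set against B3LYP-D3(BJ)/def2-SVP, B3LYP-D3(BJ)/def2-TZVP//B3LYP-D3(BJ)/def2-SVP raises the barrier, counted from the separated molecules, by 3.6 kcal/mol; both barriers are in electronic energy in the gas phase. Two levels remain, each with another functional and the basis set of the last comparison. Of these, set against B3LYP-D3(BJ)/def2-SVP, ωB97M-V/def2-TZVP//B3LYP-D3(BJ)/def2-SVP lowers the barrier, counted from the separated molecules, by 1.3 kcal/mol; both barriers are in electronic energy in the gas phase. For the final level, set against B3LYP-D3(BJ)/def2-SVP, ωB97X-D/def2-TZVP//B3LYP-D3(BJ)/def2-SVP raises the barrier, counted from the separated molecules, by 3.2 kcal/mol; both barriers are in electronic energy in the gas phase.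

What, then, are the barriers themselves? In the calculation, with the saddle point and the minima on both sides kept as optimised at B3LYP-D3(BJ)/def2-SVP, the barrier in electronic energy above the separated molecules in the gas phase comes to 10.6 kcal/mol at B3LYP-D3(BJ)/def2-SVP, 17.5 kcal/mol at B3LYP/def2-SVP, 14.2 kcal/mol at B3LYP-D3(BJ)/def2-TZVP, 9.3 kcal/mol at ωB97M-V/def2-TZVP and 13.8 kcal/mol at ωB97X-D/def2-TZVP.

What separates the two sides of the step, level by level? The calculation arrives at a reaction energy that comes to -27.2 kcal/mol in electronic energy between the separate, relaxed molecules of the two sides at B3LYP-D3(BJ)/def2-SVP in the gas phase. Next comes a reaction energy that comes to -18.3 kcal/mol in electronic energy between the separate, relaxed molecules of the two sides at B3LYP/def2-SVP//B3LYP-D3(BJ)/def2-SVP in the gas phase. Then comes a reaction energy that comes to -20.3 kcal/mol in electronic energy between the separate, relaxed molecules of the two sides at B3LYP-D3(BJ)/def2-TZVP//B3LYP-D3(BJ)/def2-SVP in the gas phase. There is also a reaction energy that comes to -32.0 kcal/mol in electronic energy between the separate, relaxed molecules of the two sides at ωB97M-V/def2-TZVP//B3LYP-D3(BJ)/def2-SVP in the gas phase. The series ends with a reaction energy that comes to -27.3 kcal/mol in electronic energy between the separate, relaxed molecules of the two sides at ωB97X-D/def2-TZVP//B3LYP-D3(BJ)/def2-SVP in the gas phase.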